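The bonds to be made and broken are named by the labels in `[CH3:6][OH:9].CC(C)(C)OC[CH:4]=[O:5]>>[CH2:6]=[O:9].CC(C)(C)OC[CH2:4][OH:5]`: H6-C4 and H9-O5 form, H6-C6 and O9-H9 break. As drawn, from left to right, this step is an uncatalysed transfer of two hydrogens from an alcohol to a carbonyl group.

Which molecule gives up the two hydrogens? It is methanol, `[CH3:6][OH:9]`: one carbon, C6, and one oxygen, O9, joined by a single bond. C6 bears three hydrogens, and H6 is the one that leaves it. O9 bears one hydrogen, H9, and gives that one up.

Which molecule takes them? It is tert-butoxyacetaldehyde, `CC(C)(C)OC[CH:4]=[O:5]`. Its reacting end is the aldehyde group: C4 is double-bonded to O5 and bears one hydrogen of its own.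

What else sits at the reacting atoms? The remaining bond of C4 goes to a methylene carbon. That carbon bears an ether oxygen, and the ether oxygen carries a tert-butyl group. None of the bonds in this chain changes as drawn. C6 carries hydrogens and O9 alone.

Where does each hydrogen go? H6 passes from carbon to carbon, from C6 to C4. H9 passes from oxygen to oxygen, from O9 to O5. Both hydrogens start on neighbouring atoms of methanol and end on neighbouring atoms of the aldehyde.

What is new in the products? C6-O9 rises to a double bond, giving formaldehyde, `[CH2:6]=[O:9]`, in which C6 bears two hydrogens and O9 bears none. C4-O5 drops to a single bond, giving tert-butoxyethanol, `CC(C)(C)OC[CH2:4][OH:5]`, in which C4 bears two hydrogens, the former H6 among them, and O5 bears the former H9 as a hydroxyl group.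

Electronic energies in the gas phase, barriers from the separated molecules; both levels on geometries from B3LYP-D3(BJ)/def2-SVP. 27.1 kcal/mol at M06-2X/def2-TZVP, 28.5 kcal/mol at ωB97M-V/def2-TZVP: this step's barrier moves by +1.4 kcal/mol between the two. Eight of ten of the 123 steps of its class computed alike show a move between +1.0 kcal/mol and +1.6 kcal/mol, with a median of +1.3 kcal/mol: this step lies inside that span. For a next step of this class computed alike: add the class's median to the barrier at M06-2X/def2-TZVP and allow for 0.3 kcal/mol: in eight of ten or more of these steps the sum lay that near the barrier at ωB97M-V/def2-TZVP. This step's own sum, 28.4 kcal/mol, misses its barrier at ωB97M-V/def2-TZVP by 0.1 kcal/mol: within the allowance; with nothing added the two barriers lie 1.4 kcal/mol apart; this step is itself among the 123 steps counted.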